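Exam question: what barrier and reaction energy does this step have at each level on hand, and how large is each shift against the level of the geometry?

The reaction as drawn is `Fc1ccc([N:9]=[N+:6]=[N-:7])cc1.COC(=O)C[C:2]#[C:1]C>>COC(=O)C[c:2]1[n:9](-c2ccc(F)cc2)[n:6][n:7][c:1]1C`. In the azide, N9 carries the para-fluorophenyl ring, N6 stands in the middle of the chain, and N7 is its terminal nitrogen. In the alkyne, the two triple-bonded carbons carry different groups: C2 bears a methylene group joined to the methyl ester, and C1 bears a methyl group. Two bonds form, N9-C2 and N7-C1. The product carries a five-membered ring.

The step drawn here, read from left to right, is a 1,3-dipolar cycloaddition of an azide to an alkyne.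

The saddle point and the minima on both sides were optimised at B3LYP-D3(BJ)/def2-SVP, and every other level is a single point on those geometries. How high is the saddle point at the level of the optimisation? What do the single points give? The setting, unless another is named: electronic energy, B3LYP-D3(BJ)/def2-SVP, the gas phase, with a barrier measured from the separated molecules.

The optimisation level places the step at a barrier of 11.8 kcal/mol at B3LYP-D3(BJ)/def2-SVP in the gas phase, in electronic energy, above the separated molecules. Two single points remain: one omits the dispersion term, and the other uses a different functional and a different basis set. The first of them yields a barrier of 22.8 kcal/mol at B3LYP/def2-SVP//B3LYP-D3(BJ)/def2-SVP in the gas phase, in electronic energy, above the separated molecules. The second yields a barrier of 21.8 kcal/mol at M06-2X/def2-TZVP//B3LYP-D3(BJ)/def2-SVP in the gas phase, in electronic energy, above the separated molecules.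

What energy separates the two sides of the reaction? The optimisation level assigns the step a reaction energy of -72.7 kcal/mol at B3LYP-D3(BJ)/def2-SVP in the gas phase, in electronic energy, between the separate, relaxed molecules of the two sides. The first single point yields a reaction energy of -63.3 kcal/mol at B3LYP/def2-SVP//B3LYP-D3(BJ)/def2-SVP in the gas phase, in electronic energy, between the separate, relaxed molecules of the two sides. The second yields a reaction energy of -67.5 kcal/mol at M06-2X/def2-TZVP//B3LYP-D3(BJ)/def2-SVP in the gas phase, in electronic energy, between the separate, relaxed molecules of the two sides.

How large are the shifts in the barrier against the level of the geometry? Take the dispersion term, then the second single point. At B3LYP-D3(BJ)/def2-SVP, in electronic energy, the D3(BJ) dispersion term lowers the barrier, counted from the separated molecules, by 11.0 kcal/mol. With B3LYP-D3(BJ)/def2-SVP as the reference, M06-2X/def2-TZVP//B3LYP-D3(BJ)/def2-SVP gives a barrier, counted from the separated molecules, that is 10.0 kcal/mol higher, in electronic energy in the gas phase.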